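The step is drawn here: `[RhH:5]<-1(<-[C-]#[O+])(<-[C-:1]#[O+])(<-[CH:3](=[CH2:2]1)C[C@]1(C(F)(F)F)OC(=O)Nc2ccc(cc21)Cl)<-[P](C1CCCCC1)(C1CCCCC1)C1CCCCC1>>[Rh:5]([C@@H:3](C[C@@]1(OC(=O)Nc2c1cc(Cl)cc2)C(F)(F)F)[CH3:2])(<-[C-]#[O+])(<-[C-:1]#[O+])<-[P](C1CCCCC1)(C1CCCCC1)C1CCCCC1` From the chlorine on the benzene ring, the walk crosses the fused carbamate ring, whose ring carbon bears a trifluoromethyl group, then follows a methylene link to C3, which joins C2 in the alkene on Rh5. An arrow shows a ligand atom that lends electrons to the metal, and neighbouring carbons with arrows are held side-on as one unit. The ligands of Rh5 at the start include tricyclohexylphosphine and two carbon monoxide ligands, and H5 sits on the metal as well. What happens here is a hydride shift from rhodium to the end carbon of a bound alkene. As drawn, C2-H5 forms, and Rh5-H5 and Rh5-C2 break. At the start the alkene lies across the line from Rh5 to H5, so its turn is part of the climb. One arrangement of the ligands was computed. OrbMol v2 (a neural network potential) gave the geometries and energies.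

A blind forecast, given the drawing, the type of step and a note on the start but no number, began with an electron-full centre whose alkene had to turn until C2 lay by H5, a motion it judged costly because the metal's donation into the alkene weakened on the way. It then reasoned that the spherical orbital of hydrogen could bond in several directions at once, which pointed to a moderate barrier, lifted a little by the branched outcome, where Rh5 ended on the substituted C3 and crowded the large phosphine. The remote ring, it judged, brought little electronic effect and only mild strain from its bulk. For the product it pictured an electron-poor alkyl, perhaps held by a weak contact from a neighbouring hydrogen, and it weighed the new carbon-hydrogen bond and a hindered metal-carbon bond against the lost metal-hydrogen bond and alkene hold, concluding that the step ran slightly uphill. It pictured the saddle point as late in energy yet compact, with Rh5-H5 stretched only a little and C2-H5 already well formed.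

OrbMol v2 approximates ωB97M-V/def2-TZVPD, and a small network taught at this level on similar steps corrected its electronic energies. Electronic energies include no zero-point energy, and a hydrogen moves in this step. Values are gas-phase electronic energy, measured from the starting form. The step demands a climb of 14.7 kcal/mol to the saddle point. The path started from one initial conformer. Counted from the start, the final form is 1.6 kcal/mol lower. The forecast of 12.5 kcal/mol for the barrier came out 2.2 kcal/mol too low. For end minus start the guess was 5.0 kcal/mol, 6.6 kcal/mol too high.

The geometry of the passage of H5 follows. Rh5-H5 goes from 1.56 Å in the first minimum to 1.62 Å in the transition structure, and for Rh5-H5 at the saddle the guess stood at 1.64 Å, 0.02 Å too long. C2-H5 moves from 1.58 Å in the transition state to 1.09 Å in the second minimum, and the guess for C2-H5 at the transition state, 1.63 Å, proved 0.05 Å too long. Rh5-C2 is 2.27 Å at the transition state, and Rh5-C3 comes to 2.17 Å at the saddle point. At the saddle point C3-C2 comes to 1.42 Å; it is 1.39 Å in the first minimum and 1.54 Å in the second minimum. The angle C3-Rh5-H5 is 78° at the transition state, and the angle Rh5-H5-C2 measures 90° in the transition state. Rh5-C1 measures 1.90 Å in the transition state, against 1.93 Å in the first minimum and 1.89 Å in the second minimum.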